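Question: when the azide `C[Si](C)(C)[N:8]=[N+:5]=[N-:3]` adds across the double bond of `[CH2:4]=[CH:1]C1CC1` to give `C[Si](C)(C)N1C[C@@H](C2CC2)N=N1`, how high is the barrier, how long are the two forming bonds at the transition state, and where along the path does that transition state lie?

The forecaster thought at once of a dipolar cycloaddition that would close the ring in one transition state. It reasoned that no bond would have to break outright, and that the barrier should be the ordinary one for an addition between a weakly polarised dipole and an alkene without activation. The forecaster judged that the trimethylsilyl group on the azide would change the electronic situation only mildly. It thought of the cyclopropyl group as a donor toward its neighbouring carbon, so that the methylene end of the alkene should be the nucleophilic one. The forecaster argued that this way of joining the ends would pair the atoms in the electronically poorer manner, and it expected the barrier to lie somewhat above that of the parent addition. For the geometry, the forecaster expected the bond to the methylene end to be the tighter of the two, and it expected the bond to the substituted carbon to stay looser. The forecaster pictured an azide that would already be bent while both new bonds would still be long, and it concluded that the transition state should be central.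

Now the answer from the structures and the calculation. As drawn, N8 carries the trimethylsilyl group and N3 is the free end of the azide; C1 carries the cyclopropyl ring and C4 is the methylene end. To fix the names, partner A is `C[Si](C)(C)[N:8]=[N+:5]=[N-:3]`, which bears N3, N5 and N8, and partner B is `[CH2:4]=[CH:1]C1CC1`, which bears C1 and C4. N8-C4 forms and N3-C1 forms, and with N5 between the two nitrogen ends the reacting atoms make a ring of five at the transition state. On the course of the reaction, the path has a single stage.

The geometry of the saddle point comes next. The optimised structure has an N8-C4 distance of 2.09 Å at the transition state. On this distance, the forecast of 2.15 Å for N8-C4 was 0.06 Å too long, which counts as a hit. The other new contact appears with an N3-C1 distance of 2.13 Å. The forecast of 2.35 Å for N3-C1 was 0.22 Å too long.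

The energy question needs a convention: unless something else is named, an energy here is an electronic energy at ωB97M-V/def2-TZVP on geometries from B3LYP-D3(BJ)/def2-SVP in the gas phase, and a barrier is counted from the separated molecules. Splitting the climb between the two molecules, the calculation finds that the electronic distortion energy of partner A at B3LYP-D3(BJ)/def2-SVP in the gas phase, 25.6 kcal/mol, is larger than that of partner B, 8.4 kcal/mol. Against this cost stands an electronic interaction energy of -15.3 kcal/mol between the two distorted partners at the transition state at B3LYP-D3(BJ)/def2-SVP in the gas phase. At the level of the geometry itself the result is a barrier in electronic energy above the separated molecules at B3LYP-D3(BJ)/def2-SVP in the gas phase that comes to 18.6 kcal/mol. The refined energy yields a barrier in electronic energy above the separated molecules at ωB97M-V/def2-TZVP//B3LYP-D3(BJ)/def2-SVP in the gas phase that comes to 24.2 kcal/mol. For that height, the blind forecast of 22.0 kcal/mol for the barrier in electronic energy above the separated molecules at ωB97M-V/def2-TZVP//B3LYP-D3(BJ)/def2-SVP in the gas phase was 2.2 kcal/mol too low. Beyond the saddle point the ring closes with a -23.1 kcal/mol reaction energy in electronic energy between the separate, relaxed molecules of the two sides at ωB97M-V/def2-TZVP//B3LYP-D3(BJ)/def2-SVP in the gas phase.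

What remains is the place of the transition state on the path, which is read from bond orders; the charges are IAO charges and the bond orders are of Wiberg's kind, in the IAO basis, at B3LYP-D3(BJ)/def2-SVP. By that count, the two forming bonds have made 39% of their change in bond order on average at the transition state. Regarding the position, the blind forecast that the transition state would be central does not hold: the transition state is early.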